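Student: In `CNOC(N)=O`, how does the carbonyl carbon get from the oxygen over to the nitrogen, and what does that cost?

Let us begin at the reactant end, with every bond still as drawn. With labels the molecule is `C[NH:8][O:9][C:4](N)=O`. N8 carries a methyl group and one hydrogen, and it is bonded to O9. O9 in turn is bonded to C4, the carbonyl carbon, which also holds an amino group. N8 and C4 are both neighbours of O9 and have no bond to each other.

Now look at the product, `C[N@@H+:8]([O-:9])[C:4](N)=O`. The bond between N8 and O9 is still there. C4 now sits on N8, which has four partners and a formal positive charge, and O9 has one partner and a formal negative charge. Two bonds change: N8-C4 forms and C4-O9 breaks. The three reacting atoms make a ring of three atoms at the transition state, with C4 passing from one end of the nitrogen-oxygen bond to the other.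

That leaves open questions. How many stages does the path have? Where on it does the transition state lie? How far has each of the two bonds come there? And how high is the barrier?

Two conventions are needed for the walk along the path. For the energies, the level is B3LYP-D3(BJ)/def2-SVP in the gas phase and the energies are given in electronic energy, unless something else is named; a barrier is counted from the minimum at the reactant end of the path. For the bonds, the bond orders are of Wiberg's kind, in the IAO basis.

Start where the bonds begin to change, and look at the distance from N8 to C4 across the ring. The calculation finds that 1% into the stretch of the path in which the bonds change, the electronic energy at B3LYP-D3(BJ)/def2-SVP in the gas phase stands at 10.2 kcal/mol above the minimum at the reactant end of the path; N8-C4 is 2.27 Å long (bond order 0.01), C4-O9 is 1.40 Å long (0.91).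

Next, go to the middle of that stretch and watch the same two contacts of C4, the one to nitrogen and the one to oxygen. There, by the calculation, 51% into that stretch the energy stands at 27.6 kcal/mol; N8-C4 is 1.89 Å long (bond order 0.18), C4-O9 is 1.43 Å long (0.84).

How many stages are there? By the calculation, the path runs in one stage.

Where is the top? According to the calculation, the transition state comes at 84% of the stretch of the path in which the bonds change, and judged by how far the bond changes have come, the transition state is late.

What of the two bonds at that top? The calculation finds that at the transition state, N8-C4 is further along than C4-O9. Each bond also has its own marker on the path: N8-C4 reaches half of its change at 65% of the stretch of the path in which the bonds change, and C4-O9 reaches half of its change at 78% of that stretch.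

What remains is your question of cost. For the climb to the saddle point the calculation gives a barrier of 43.0 kcal/mol in electronic energy above the minimum at the reactant end of the path at B3LYP-D3(BJ)/def2-SVP in the gas phase. A second energy on the same geometries gives a barrier of 41.4 kcal/mol in electronic energy above the minimum at the reactant end of the path at ωB97M-V/def2-TZVP//B3LYP-D3(BJ)/def2-SVP in the gas phase.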